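`C[CH:1]=[N+:6]=[N-:2].C[C:3]#[C:7]C(F)F`

What happens to this cycloaddition when the methyl group on C1 is swapped for a phenyl group? Let us go slowly and begin with the drawings. The methyl member is `C[CH:1]=[N+:6]=[N-:2].C[C:3]#[C:7]C(F)F>>C[C@H:1]1[N:6]=[N:2][C:7](C(F)F)=[C:3]1C`, and the phenyl member is `c1ccc([CH:1]=[N+:6]=[N-:2])cc1.C[C:3]#[C:7]C(F)F>>C[C:3]1=[C:7](C(F)F)[N:2]=[N:6][C@@H:1]1c1ccccc1`. Both share the partner `C[C:3]#[C:7]C(F)F`, where C3 carries a methyl group and C7 carries a difluoromethyl group. On the other partner, C1 heads the chain C1, N6, N2, drawn with a positive charge on N6 and a negative charge on N2. C1 also bears one hydrogen and the group that varies. So the change sits directly on an atom that takes on a new bond. The two bonds that form are C1-C3 and N2-C7, and they close a ring of five atoms: C1, C3, C7, N2 and N6.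

From the structures the forecaster reasoned that a phenyl group on C1 would spread the charge of the dipole over the ring and stabilise the reactant. The forecaster expected C1 to pyramidalise at the transition state and to give up much of that conjugation. It reasoned that the phenyl ring would also come close to the methyl group on C3 during the approach, at a further price in energy. The forecaster concluded that the methyl member would have the lower barrier, and it guessed a size for the gap.

Unless something else is named, an energy here is an electronic energy at ωB97M-V/def2-TZVP on geometries from B3LYP-D3(BJ)/def2-SVP in the gas phase and a barrier is counted from the complex of the two partners. The blind forecast that the methyl member would have the lower barrier holds: the barrier in electronic energy above the complex of the two partners at ωB97M-V/def2-TZVP//B3LYP-D3(BJ)/def2-SVP in the gas phase for the methyl member, 17.0 kcal/mol, is lower than that for the phenyl member, 21.2 kcal/mol. As to the gap, the blind forecast of 2.5 kcal/mol for the gap by which the methyl member would lie below the other, both barriers taken in electronic energy above the complex of the two partners at ωB97M-V/def2-TZVP//B3LYP-D3(BJ)/def2-SVP in the gas phase, came out 1.7 kcal/mol too small, which counts as a hit. Set side by side, the barrier in electronic energy above the complex of the two partners at ωB97M-V/def2-TZVP//B3LYP-D3(BJ)/def2-SVP in the gas phase of the phenyl member lies 4.2 kcal/mol above that of the methyl member.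

Now to the transition states, where the five reacting atoms form the ring in each member. The changed group stands on C1, and the bond to ask about next is C1-C3. Bond orders are Wiberg bond orders in the IAO basis, at B3LYP-D3(BJ)/def2-SVP. The methyl member has C1-C3 at 2.28 Å and N2-C7 at 2.33 Å at the transition state of the methyl member, and the phenyl member has C1-C3 at 2.27 Å and N2-C7 at 2.26 Å at the transition state of the phenyl member. The two members are about the same in the C1-C3 distance, the share of its change in bond order that C1-C3 has made and the share of its change in bond order that N2-C7 has made, all at the transition state.

How far along the path do these saddle points stand? The transition state is early in both members. Then comes the end of the path, the finished ring in each member. The reaction energy in electronic energy between the minima at the two ends of the path at ωB97M-V/def2-TZVP//B3LYP-D3(BJ)/def2-SVP in the gas phase for the phenyl member, -48.5 kcal/mol, is higher than that for the methyl member, -56.8 kcal/mol.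

That leaves N2-C7, the forming bond at the end of the chain away from the changed group. N2-C7 at the transition state of the phenyl member, 2.26 Å, is shorter than that bond at the transition state of the methyl member, 2.33 Å. And how does the N2-C7 distance at the transition state go with the barrier in this pair?

In this pair the lower barrier in electronic energy above the complex of the two partners at ωB97M-V/def2-TZVP//B3LYP-D3(BJ)/def2-SVP in the gas phase goes with the longer N2-C7 distance at the transition state.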